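`C/[N+:5]([CH2-:1])=[CH:6]\C#N.N#CC[CH:3]=[CH2:4]`

Among the labelled atoms C1, N5, C6, C3 and C4, which bonds have to be made and which broken in `C/[N+:5]([CH2-:1])=[CH:6]\C#N.N#CC[CH:3]=[CH2:4]>>C[N:5]1[CH2:1][CH2:4][C@@H:3](CC#N)[C@H:6]1C#N`?

As drawn, from left to right, this step is a 1,3-dipolar cycloaddition of an azomethine ylide to an alkene.

What are the two partners? On the left stands the azomethine ylide, `[CH2-:1]/[N+:5](C)=[CH:6]/C#N`. Its reacting chain runs C1, N5, C6. C1 is a methylene end with the formal negative charge. N5 bears the formal positive charge and is joined to C6 by a double bond. The alkene, `[CH2:4]=[CH:3]CC#N`, has a double bond between C3 and C4, and C4 is its methylene end.

Which new bonds are needed? Two bonds form. C6-C3 forms between the ylide carbon that bears a cyano group and the alkene carbon that bears the side chain. C1-C4 forms between the two methylene ends.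

What becomes of the bonds already there? No bond breaks outright. C3-C4 drops to a single bond. C1-N5 is drawn as a single bond on both sides of the arrow. N5 and C6 are joined by a double bond on the left and a single bond on the right, and the formal charges of the ylide are gone from the product.

What does the product look like? It is `C[N:5]1[CH2:1][CH2:4][C@@H:3](CC#N)[C@H:6]1C#N`, with a ring of five atoms: N5, C1, C4, C3 and C6, in that order around it, with C6 closing back onto N5.

Which groups stand at the reacting atoms? C6 carries one hydrogen and a cyano group bonded directly to it. C3 carries one hydrogen and a cyanomethyl group, which places its cyano group one carbon away from C3. C1 and C4 each carry two hydrogens and no other group. N5 carries a methyl group. The two substituted carbons, C6 and C3, are neighbours in the product, and each has a defined configuration as drawn.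

What shape does the transition state of this step take? It has the endo shape.

Energies are electronic, at B3LYP-D3(BJ)/def2-SVP in the gas phase, counted from the complex of the two partners; how far a bond has come means the share made of its change in Wiberg bond order between the path's two ends. 5.7 kcal/mol up to the saddle point, -42.7 kcal/mol from end to end of the path. At the saddle point C6-C3 measures 2.49 Å (bond order 0.24) and C1-C4 measures 2.29 Å (bond order 0.33).

28%: so far, on the mean, the two forming bonds have come at the saddle point; over 258 steps of the class, computed alike, the median is 27%, and the middle eight tenths run from 20% to 30%: this step lies inside that span. Cut in two at their median reaction energy, -43.0 kcal/mol, these steps stand so: the more downhill half has its saddle points at a median of 26%, the other half at 27%: within a point of each other: in this class the two halves do not part; this step is of the less downhill half. Three classes computed alike, in the order of their median reaction energies, each with that median and with the median of how far the bonds have come at its saddle points: this step's own class, 258 steps: -43.0 kcal/mol, 27%; 165 steps of the kind a hetero-Diels-Alder reaction of a heterodiene with an alkene: -29.0 kcal/mol, 35%; 509 steps of the kind a Cope rearrangement: -2.0 kcal/mol, 49%. On a next step of this step's class allow for 7 points to either side of the class's median: eight of ten or more of its steps lie within that. For steps of this kind the more reliable ωB97M-V/def2-TZVP puts the reaction energy about 9 kcal/mol lower than B3LYP-D3(BJ)/def2-SVP does, which would make it about -52 kcal/mol for this step. At ωB97M-V/def2-TZVP the median reaction energy for this step's class would be about -52 kcal/mol in place of -43.0 kcal/mol.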